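The two partners are `[F-]`, a bare fluoride ion with a formal negative charge, and `CCBr`, bromoethane. With labels the step is `[F-:8].[CH3:4][CH2:9][Br:2]>>[FH:8].[CH2:4]=[CH2:9].[Br-:2]`. In the bromide, C9 is a methylene carbon that carries Br2 and is joined to C4. C4 is the methyl carbon, and H4 is one of its three hydrogens. Nothing but hydrogen sits on either carbon besides the bromine.

The products say which bonds are involved. F8-H4 forms, which gives `[FH:8]`. H4-C4 breaks, and C9-Br2 breaks, which sets free `[Br-:2]`. The bond C4-C9, drawn single in the bromide, rises to a double bond in `C=C`. The negative charge is drawn on F8 at the start and on Br2 at the end. The shape of the transition state in the calculation is anti.

Three things are open. Does the hydrogen leave its carbon as it is taken up by fluoride, or in a separate act? Where on the path does the transition state lie? How high is the barrier?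

Some conventions are needed for what comes next: charges are IAO charges and bond orders are Wiberg bond orders in the IAO basis. For the energies, energies are given in electronic energy at B3LYP-D3(BJ)/ma-def2-SVP (with p functions on hydrogen) in a conductor-like polarizable continuum model of acetonitrile, unless something else is named, and a barrier is counted from the complex of the two partners; the geometries were optimised in that medium too.

The hand-over of H4 is the first matter to settle, and here along the path H4-C4 and F8-H4 change together. As for the form of the whole route, the path has a single stage.

Where is the top? In the calculation, the transition state comes at 41% of the stretch of the path in which the bonds change. The energy needed to reach it comes out as a 13.1 kcal/mol barrier in electronic energy above the complex of the two partners at B3LYP-D3(BJ)/ma-def2-SVP (with p functions on hydrogen) in a conductor-like polarizable continuum model of acetonitrile. A single-point energy on the same geometries yields a 14.2 kcal/mol barrier in electronic energy above the complex of the two partners at ωB97M-V/def2-TZVP//B3LYP-D3(BJ)/ma-def2-SVP (with p functions on hydrogen) in a conductor-like polarizable continuum model of acetonitrile.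

Now the molecule itself, at a point beyond the top. What there is to look at is where H4 stands between C4 and F8, and how long the bond from C9 to the bromine has become: 49% into the stretch of the path in which the bonds change, the electronic energy at B3LYP-D3(BJ)/ma-def2-SVP (with p functions on hydrogen) in a conductor-like polarizable continuum model of acetonitrile stands at 8.3 kcal/mol above the complex of the two partners; F8-H4 is 1.00 Å long (bond order 0.56), H4-C4 is 1.60 Å long (0.22), C9-Br2 is 2.53 Å long (0.23).

What remains is the product end of the stretch. The things to look at there are the distance that still separates H4 from the carbon it came from, the distance of the bromide from C9, and the energy relative to the starting complex: 100% into that stretch the energy stands at -3.6 kcal/mol; F8-H4 is 0.96 Å long (bond order 0.65), H4-C4 is 1.88 Å long (0.10), C9-Br2 is 3.06 Å long (0.03).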